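`CCC[C-:3]([C:9](C)=[CH2:5])[N+:7](C)=[CH2:1]>>CCC[C:3]1=[C:9](C)[CH2:5][CH2:1][N:7]1C`

`C[C:9](=[CH2:5])[C-:3](c1ccccc1F)[N+:7](C)=[CH2:1]>>C[C:9]1=[C:3](c2ccccc2F)[N:7](C)[CH2:1][CH2:5]1`

Taken from left to right as drawn, each of the two reactions is a 1,5-electrocyclisation of a C-vinyl azomethine ylide.

Both reactions have one core on the left-hand side: C3, with a formal negative charge, is bonded to N7 and to C9. N7 carries a formal positive charge and is double-bonded to the methylene end C1; C9 is double-bonded to the methylene end C5. On the right-hand side of each reaction stands a neutral product with a new ring. That new ring is five-membered. Going round it, one meets N7, C3, C9, C5 and C1. C1-C5 is the new bond, the one bond that the right-hand side has and the left-hand side has not. No bond is gone outright. C3-C9 rises to a double bond. N7-C1 drops to a single bond, and C9-C5 drops to a single bond. Both formal charges are gone from the right-hand side. The one group that is changed stands on C3: a propyl chain in the propyl member, a fluorinated benzene ring in the 2-fluorophenyl member. On the left-hand side it sits on the negatively charged carbon, directly on an atom whose bonds change. On the right-hand side it sits on that atom too, a ring carbon bonded to N7 and double-bonded to C9. The fluorine stands further off, on the benzene ring carbon next to the one bonded to C3.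

At neither level is a structure relaxed again: reactants and products stand as optimised at B3LYP-D3(BJ)/def2-SVP; two reaction energies within 1.0 kcal/mol of each other are too close to call; otherwise the more negative one is named as the lower; both reaction energies are defined alike: the difference between the reactant and the product, each at its lowest located minimum, with the left-hand side subtracted; gas phase and electronic energy are common to the four reaction energies.

At B3LYP/def2-SVP the propyl member shows a reaction energy of -45.5 kcal/mol, the 2-fluorophenyl member one of -44.0 kcal/mol: a difference of 1.5 kcal/mol, and the propyl member lies lower.

At B3LYP-D3(BJ)/def2-SVP the reaction energy of the propyl member is -45.6 kcal/mol and that of the 2-fluorophenyl member -42.9 kcal/mol; the propyl member's reaction energy is the lower of the two, by 2.7 kcal/mol.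

Subtracting the propyl member's reaction energy from the 2-fluorophenyl member's gives the energy of a formal exchange: the 2-fluorophenyl member's reaction forwards, the propyl member's backwards.

Between B3LYP/def2-SVP and B3LYP-D3(BJ)/def2-SVP the shifts in reaction energy are -0.1 kcal/mol for the propyl member, +1.1 kcal/mol for the 2-fluorophenyl member; the difference reads +1.5 kcal/mol at B3LYP/def2-SVP and +2.7 kcal/mol at B3LYP-D3(BJ)/def2-SVP and so changes by 1.2 kcal/mol.

In this class, where 154 pairs of 112 reactions are counted, a pair's difference changes by a median of 0.2 kcal/mol, against 0.6 kcal/mol for a reaction energy alone, both as sizes; in eight pairs out of ten the change is 0.8 kcal/mol or less; for the 129 pairs that can be ranked at B3LYP/def2-SVP, the ranking at B3LYP-D3(BJ)/def2-SVP is the same in 126, reversed in none and too close to call in 3; this pair was itself counted for the class.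

Looking ahead to the next pair of this class, estimate the difference at B3LYP-D3(BJ)/def2-SVP by the one at B3LYP/def2-SVP; eight times out of ten the two lie within 0.8 kcal/mol; in 126 of the 129 ranked pairs the lower member stays the same; a difference changes by 0.2 kcal/mol in the median, a reaction energy on its own shifts by 0.6 kcal/mol: at least twice as much; the 0.8 kcal/mol reflects how the differences scatter, not how accurate either level is.

For this pair the rule is off by 1.2 kcal/mol, a miss outside the 0.8 kcal/mol that covers eight pairs in ten; the propyl member stays the lower member, at B3LYP/def2-SVP and at B3LYP-D3(BJ)/def2-SVP.

How often such an estimate holds was counted on some computed cases of the class; for further cases it may hold less often.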